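A: For `C/[N+:5]([O-:7])=[CH:1]/C#N.FC(F)(F)[N:8]=[CH2:3]>>C[N:5]1[O:7][CH2:3][N:8](C(F)(F)F)[C@H:1]1C#N`, how high is the barrier, and how far does that number depend on the level of theory?

B: Start with the bonds. Two bonds have to be made, C1-N8 and O7-C3. No bond is drawn as breaking outright, but C1-N5 drops to a single bond, and so does N8-C3. In the drawn product, N5, O7, C3, N8 and C1 make up a ring of five atoms; N5 keeps its methyl group, N8 its trifluoromethyl group and C1 its cyano group. The step drawn here, read from left to right, is a 1,3-dipolar cycloaddition of a nitrone to an imine.

The saddle point and the minima on both sides were optimised at B3LYP-D3(BJ)/def2-SVP, and at that saddle point the reacting atoms form a ring of five atoms. Every other level is a single point on those geometries. Three questions are open. How high is the barrier at the geometry's own level? What does each other level give? How far does each value lie from the first one?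

Energies are given in electronic energy at B3LYP-D3(BJ)/def2-SVP in the gas phase and a barrier is counted from the separated molecules, unless something else is named. The calculation places this step at a 5.0 kcal/mol barrier at B3LYP-D3(BJ)/def2-SVP in the gas phase, in electronic energy, above the separated molecules. Keep the first functional and exchange the basis set, and on those geometries the step shows a 4.9 kcal/mol barrier at B3LYP-D3(BJ)/6-31G(d)//B3LYP-D3(BJ)/def2-SVP in the gas phase, in electronic energy, above the separated molecules. Turning to the second functional, we meet a 5.8 kcal/mol barrier at ωB97X-D/def2-SVP//B3LYP-D3(BJ)/def2-SVP in the gas phase, in electronic energy, above the separated molecules. With its other basis set, that functional yields a 9.5 kcal/mol barrier at ωB97X-D/6-311+G(d,p)//B3LYP-D3(BJ)/def2-SVP in the gas phase, in electronic energy, above the separated molecules.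

Now the product side, taken in the same sequence. The geometry's own level assigns the step a -21.4 kcal/mol reaction energy at B3LYP-D3(BJ)/def2-SVP in the gas phase, in electronic energy, between the separate, relaxed molecules of the two sides. On the same geometries, the next level gives a -21.6 kcal/mol reaction energy at B3LYP-D3(BJ)/6-31G(d)//B3LYP-D3(BJ)/def2-SVP in the gas phase, in electronic energy, between the separate, relaxed molecules of the two sides. After that stands a -28.8 kcal/mol reaction energy at ωB97X-D/def2-SVP//B3LYP-D3(BJ)/def2-SVP in the gas phase, in electronic energy, between the separate, relaxed molecules of the two sides. The last level yields a -22.5 kcal/mol reaction energy at ωB97X-D/6-311+G(d,p)//B3LYP-D3(BJ)/def2-SVP in the gas phase, in electronic energy, between the separate, relaxed molecules of the two sides.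

Back to the barrier, with each level set against the geometry's own. For the exchanged basis set, from B3LYP-D3(BJ)/def2-SVP to B3LYP-D3(BJ)/6-31G(d)//B3LYP-D3(BJ)/def2-SVP the barrier, counted from the separated molecules, moves by 0.1 kcal/mol: the two values count as about the same; both barriers are in electronic energy in the gas phase. For the second functional on the original basis set, from B3LYP-D3(BJ)/def2-SVP to ωB97X-D/def2-SVP//B3LYP-D3(BJ)/def2-SVP the barrier, counted from the separated molecules, moves by 0.8 kcal/mol: the two values count as about the same; both barriers are in electronic energy in the gas phase. For the remaining level, from B3LYP-D3(BJ)/def2-SVP to ωB97X-D/6-311+G(d,p)//B3LYP-D3(BJ)/def2-SVP the barrier, counted from the separated molecules, rises by 4.5 kcal/mol; both barriers are in electronic energy in the gas phase.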